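`Fc1ccccc1[C:7]1=[C:3](C(F)(F)F)[C@@H:5]2CC[C@H:8]1[C:4]2=[O:2]>>[O+:2]#[C-:4].Fc1ccccc1[C:7]1=[CH:8]CC[CH:5]=[C:3]1C(F)(F)F`

`Fc1cccc([C:7]2=[C:3](C(F)(F)F)[C@@H:5]3CC[C@H:8]2[C:4]3=[O:2])c1>>[O+:2]#[C-:4].Fc1cccc([C:7]2=[CH:8]CC[CH:5]=[C:3]2C(F)(F)F)c1`

Read from left to right, both reactions drawn here are of one class: each is a cheletropic loss of carbon monoxide from a cyclic ketone to a diene.

The 2-fluorophenyl member and the 3-fluorophenyl member share one skeleton and one set of drawn bond changes. Each reactant is a bicyclic ketone whose bridgehead carbons, C5 and C8, are linked by three bridges: the carbonyl carbon C4, which carries O2; a pair of methylene groups; and the two alkene carbons C3 and C7. C3 is bonded to C5 and bears a trifluoromethyl group, while C7 is bonded to C8 and bears a fluorophenyl ring.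

In both reactions two bonds break, C8-C4 and C5-C4, and C4 leaves with O2 as carbon monoxide, C4-O2 rising to a triple bond. In the remaining ring, C8-C7 rises to a double bond, C3-C5 rises to a double bond, and C7-C3 drops to a single bond. The products are carbon monoxide and a diene, a six-membered ring that retains the pair of methylene groups.

The one group that differs is the fluorophenyl ring on C7. C7 loses no bond to a neighbouring atom and stands next to C8, which loses its bond to C4. The fluorine atom lies off the reacting atoms, on the phenyl ring. In the 2-fluorophenyl member it stands on the ring carbon adjacent to the one bonded to C7; in the 3-fluorophenyl member it stands two bonds from that carbon.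

For either member a barrier is the height above the reactant at its lowest located minimum; two barriers that lie 1.0 kcal/mol or less apart count as too close to call; the barriers are given at B3LYP-D3(BJ)/def2-SVP, in the gas phase, all of them; one set of geometries, from B3LYP-D3(BJ)/def2-SVP, serves both kinds of energy, and the harmonic frequencies come from there too; for the free energies every molecule counts as an ideal gas at 1 atm and 298.15 K.

For the 2-fluorophenyl member the barrier in electronic energy is 36.3 kcal/mol, for the 3-fluorophenyl member it is 35.4 kcal/mol, a gap of 0.9 kcal/mol: too close to call.

The 2-fluorophenyl member comes to a barrier of 33.1 kcal/mol in free energy, the 3-fluorophenyl member to one of 32.0 kcal/mol; between the two lies a gap of 1.1 kcal/mol, the 3-fluorophenyl member being the lower.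

The change from electronic energy to free energy moves the 2-fluorophenyl member's barrier by -3.2 kcal/mol and the 3-fluorophenyl member's by -3.4 kcal/mol: the gap (the 3-fluorophenyl member's barrier less the 2-fluorophenyl member's) goes from -0.9 kcal/mol to -1.1 kcal/mol and so moves by 0.2 kcal/mol.

For the 320 pairs counted in this class, which 264 reactions make up, barriers move by 3.0 kcal/mol in the median, gaps by 0.3 kcal/mol, each taken without its sign; in eight of ten pairs the gap moves by 0.8 kcal/mol at most; 131 of the pairs have a gap that is called in electronic energy: in free energy the order is kept in 111 of these, turned round in none and too close to call in 20; the count takes in this pair too.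

As for a further pair of this class, take the gap in electronic energy as the estimate of the gap in free energy, usually to within 0.8 kcal/mol; the barriers themselves move at least twice as far: 3.0 kcal/mol in the median against 0.3 kcal/mol; these numbers leave aside how near the harmonic treatment comes to the truth.

The gap of this pair moves by 0.2 kcal/mol, which lies within the 0.8 kcal/mol that covers eight cases of ten; too close to call in electronic energy, the pair's order is called in free energy: the 3-fluorophenyl member has the lower barrier.

How often such an estimate holds was counted on some computed cases of the class; for further cases it may hold less often.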